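The forecaster thought first of the atoms at the reacting ends of the two structures. The reaction as drawn is `COC(=O)C[N+:3](=[CH2:9])[O-:4].Fc1ccccc1[C:6]#[CH:2]>>COC(=O)C[N:3]1[CH2:9][C:6](c2ccccc2F)=[CH:2][O:4]1`. As drawn, from left to right, this step is a 1,3-dipolar cycloaddition of a nitrone to an alkyne. Partner A is `[CH2:9]=[N+:3]([O-:4])CC(=O)OC`, which bears N3, O4 and C9, and partner B is `[CH:2]#[C:6]c1ccccc1F`, which bears C2 and C6.

In partner A, N3 carries O4 and the methylene carbon C9, and a second methylene group links N3 to the methyl ester group. In partner B, the terminal carbon C2 is joined by the triple bond to C6, and C6 bears the aryl ring with its fluorine in the ortho position. Two bonds form, C9-C6 and O4-C2. C9-N3 drops to a single bond, and C6-C2 becomes the double bond of the new ring. That ring has five atoms and runs from N3 through C9, C6, C2 and O4 back to N3.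

The forecaster reasoned that C9, with only hydrogens on it, would be an open and reactive terminus. It judged that an unactivated triple bond should keep the barrier above the most favourable cases. It reasoned that conjugation with the aryl group would raise the barrier. The forecaster thought the same of an orientation that would place the aryl group on the carbon away from oxygen. From these points it inferred a figure for the barrier above the complex of the two partners. For the lengths, the forecaster mistook C9 for the nucleophilic end with the larger orbital coefficient; in a nitrone that end, with the larger HOMO coefficient, is the oxygen. It expected the aryl group to absorb the partial charge left at C6, and it expected the bond to oxygen to trail. C9-C6 should therefore be noticeably shorter than O4-C2 at the transition state. The forecaster concluded that this transition state would stand central on the path.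

The optimised saddle point has a C9-C6 distance of 2.27 Å at the transition state. The forecast of 2.22 Å for C9-C6 turned out 0.05 Å too short, which counts as a hit. On the oxygen side of the ring, the same structure has an O4-C2 distance of 2.08 Å. The forecast of 2.32 Å for O4-C2 turned out 0.24 Å too long. Both contacts end as ring bonds in the product. That structure has a C9-C6 distance of 1.52 Å at the product end of the path and an O4-C2 distance of 1.36 Å.

How far have the bonds come at the saddle point? By bond order is meant the Wiberg bond order in the IAO basis, by charge the IAO charge, at B3LYP-D3(BJ)/def2-SVP. The calculation finds C9-C6 with a bond order of 0.30 at the transition state and O4-C2 with a bond order of 0.33. C9-C6 has made 30% of its change in bond order, and O4-C2 has made 29% of its change in bond order. On average the two forming bonds stand at 30% of their change in bond order. The blind forecast that the transition state would be central does not hold: the saddle point is early. The same structure also has C9-N3 with a bond order of 1.42 at the transition state, C6-C2 with a bond order of 2.44 and N3-O4 with a bond order of 1.23. The path has a single stage, and along the path C9-C6 and O4-C2 change together. C9-C6 and O4-C2 are about equally far along at the transition state, with a synchronicity of 0.99 at the transition state.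

The orbitals of the separate partners come next. Partner A has the HOMO of partner A at -6.1 eV at B3LYP-D3(BJ)/def2-SVP and the LUMO of partner A at -0.7 eV at B3LYP-D3(BJ)/def2-SVP. Partner B has the HOMO of partner B at -6.7 eV at B3LYP-D3(BJ)/def2-SVP and the LUMO of partner B at -1.3 eV at B3LYP-D3(BJ)/def2-SVP. The gap from the HOMO of partner A to the LUMO of partner B at B3LYP-D3(BJ)/def2-SVP, 4.8 eV, is smaller than the gap from the HOMO of partner B to the LUMO of partner A at B3LYP-D3(BJ)/def2-SVP, 5.9 eV. Charge also passes between the two molecules on the way to the saddle point. Partner A has given up 0.04 e of charge at the transition state, and partner B has taken up 0.04 e of charge at the transition state. Atom by atom, the carbon end of partner A pairs -0.26 e on C9 at the reactant end of the path with -0.19 e on C9 at the transition state. Its oxygen end pairs -0.50 e on O4 at the reactant end of the path with -0.42 e on O4 at the transition state. On partner B, the aryl-bearing carbon pairs -0.04 e on C6 at the reactant end of the path with -0.10 e on C6 at the transition state. The terminal carbon pairs -0.20 e on C2 at the reactant end of the path with -0.14 e on C2 at the transition state.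

Energies enter at this point. What follows is electronic energy at ωB97M-V/def2-TZVP on geometries from B3LYP-D3(BJ)/def2-SVP in the gas phase, with each barrier counted from the complex of the two partners, wherever nothing else is named. A first figure for the climb is a barrier of 13.9 kcal/mol in electronic energy above the complex of the two partners at B3LYP-D3(BJ)/def2-SVP in the gas phase. Both molecules must change shape to reach the saddle point, and the contact between them pays part of that cost. The 12.4 kcal/mol of electronic energy to distort partner A, the 10.9 kcal/mol of electronic energy to distort partner B and the electronic interaction energy of -18.5 kcal/mol between them add up to the barrier of 4.8 kcal/mol in electronic energy above the separated molecules at B3LYP-D3(BJ)/def2-SVP in the gas phase. The depth of the complex is no sharp number here: in a double-zeta basis close partners borrow each other's basis functions, and that lowers both the complex and the transition state by a few kcal/mol against the separated molecules. A surrounding medium enters the picture as well. At B3LYP-D3(BJ)/def2-SVP, in electronic energy, the SMD (solvation model based on density) continuum model of toluene in place of the gas phase raises the barrier, counted from the separated molecules, by 2.3 kcal/mol. At B3LYP-D3(BJ)/def2-SVP, in electronic energy, the SMD (solvation model based on density) continuum model of acetonitrile in place of the gas phase raises the barrier, counted from the separated molecules, by 3.6 kcal/mol. The closing of the ring comes with a reaction energy of -49.3 kcal/mol in electronic energy between the minima at the two ends of the path at ωB97M-V/def2-TZVP//B3LYP-D3(BJ)/def2-SVP in the gas phase.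

The height of the saddle point remains. The calculation arrives at a barrier of 16.8 kcal/mol in electronic energy above the complex of the two partners at ωB97M-V/def2-TZVP//B3LYP-D3(BJ)/def2-SVP in the gas phase. The blind forecast of 16.0 kcal/mol for the barrier in electronic energy above the complex of the two partners at ωB97M-V/def2-TZVP//B3LYP-D3(BJ)/def2-SVP in the gas phase turned out 0.8 kcal/mol too low, which counts as a hit.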